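The reactant end of the path holds `CO[B:6](OC)[C:8](C)(C)[C:2](C(F)(F)F)=[O:5]`, the structure in which every bond stands as drawn on the left. B6 carries two methoxy groups and is bonded to C8. C8 also bears two methyl groups and is joined to C2, the carbonyl carbon. C2 holds the trifluoromethyl group and is doubly bonded to O5. The structure on the right is `CO[B:6](OC)[O:5][C:2](C(F)(F)F)=[C:8](C)C`. There B6 is bonded to O5, C8 and C2 are doubly bonded, and C2 and O5 are singly bonded. The step drawn here, read from left to right, is a 1,3-shift of boron from carbon to oxygen in an alpha-boryl ketone.

Both sides hold the same atoms. C8, C2 and O5 form a chain with C2 in the middle, and B6 stands at one end of that chain on the left and at the other end on the right. Setting the two structures side by side gives the bond changes. B6-O5 forms and B6-C8 breaks. C2-O5 drops to a single bond and C8-C2 rises to a double bond. Counting neighbours atom by atom gives the same account. B6 has three neighbours on each side: on the left two methoxy oxygens and C8, on the right three oxygens. C8 has four neighbours on the left and three on the right. O5 has one neighbour on the left and two on the right. C2 has three neighbours on each side. The methoxy groups, the methyl groups and the trifluoromethyl group are drawn alike on both sides.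

For the energies that come next, the level here is B3LYP-D3(BJ)/def2-SVP in the gas phase and the kind of energy electronic energy, save where another is named; a barrier is measured from the minimum at the reactant end of the path. For the bonds, the bond orders are of Wiberg's kind, in the IAO basis. The two bonds to look at are B6-O5 and B6-C8. At 1% of the stretch of the path in which the bonds change the electronic energy at B3LYP-D3(BJ)/def2-SVP in the gas phase is 10.5 kcal/mol above the minimum at the reactant end of the path, with B6-O5 at 2.31 Å (bond order 0.09), B6-C8 at 1.63 Å (0.85).

Where does the transition state lie? The transition state lies at 39% of the stretch of the path in which the bonds change. How far have the bond changes come there? Judged by how far the bond changes have come at the transition state, 50% on average (under 40% early, over 60% late), the transition state is central; the per cent of the stretch says where it lies on the way, which is another measure. How high is the barrier? The calculation gives a barrier above the minimum at the reactant end of the path, in electronic energy at B3LYP-D3(BJ)/def2-SVP in the gas phase that comes to 30.7 kcal/mol. Beside it stands a barrier above the minimum at the reactant end of the path, in electronic energy at ωB97M-V/def2-TZVP//B3LYP-D3(BJ)/def2-SVP in the gas phase that comes to 30.0 kcal/mol. Along the path the bonds change in one stage.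

At the close of the stretch, B6-O5 and B6-C8 are again the bonds to read. At 100% of the stretch of the path in which the bonds change the electronic energy at B3LYP-D3(BJ)/def2-SVP in the gas phase is 2.6 kcal/mol below the minimum at the reactant end of the path, with B6-O5 at 1.41 Å (bond order 0.94), B6-C8 at 2.69 Å (0.02). At 100% of that stretch the path is not yet at its end: the energy there lies 16.8 kcal/mol above the minimum at the product end of the path. The calculation assigns the step a -19.4 kcal/mol reaction energy between the minima at the two ends of the path, in electronic energy at B3LYP-D3(BJ)/def2-SVP in the gas phase.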